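Question: for the step `C[Si](C)(C)OC[CH2:3][N+:5]#[C-:6]>>C[Si](C)(C)OC[CH2:3][C:6]#[N:5]`, follow the reacting atoms along the path and state how high the barrier is and where the transition state lies.

Answer: in the reactant `[C-:6]#[N+:5][CH2:3]CO[Si](C)(C)C`, the methylene carbon C3 carries N5, which bears a formal positive charge. N5 is joined by a triple bond to the terminal carbon C6, which bears a formal negative charge. On its other side, C3 is bonded to a second methylene carbon. That carbon holds the oxygen of a silyl ether, and the silicon of this group bears three methyl groups. In the product `C[Si](C)(C)OC[CH2:3][C:6]#[N:5]`, the chain and the silyl ether are drawn unchanged. C6 now stands on C3, and N5 is the terminal atom, joined to C6 by a triple bond. Neither atom carries a formal charge any more.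

The step drawn here, read from left to right, is a rearrangement of an isocyanide to a nitrile.

Two bonds change: C3-C6 forms and C3-N5 breaks. C3 is the atom shared by both, and the triple bond is drawn on both sides of the arrow. The oxygen and the silicon stand on neither bond in the list.

This leaves several questions. How high is the barrier between the two ends of the path? Where does the transition state lie? In how many stages does the path run? And where does each of the two bonds reach the midpoint of its change?

What follows is electronic energy at B3LYP-D3(BJ)/def2-SVP in the gas phase wherever nothing else is named, with each barrier counted from the minimum at the reactant end of the path. Bond orders are Wiberg bond orders in the IAO basis.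

The two distances from C3, one to C6 and one to N5, are what to look at along the path. 4% into the stretch of the path in which the bonds change, the electronic energy at B3LYP-D3(BJ)/def2-SVP in the gas phase stands at 19.8 kcal/mol above the minimum at the reactant end of the path; C3-C6 is 2.28 Å long (bond order 0.07), C3-N5 is 1.49 Å long (0.91).

The next place to look at is the saddle point. In the calculation, the transition state lies at 58% of the stretch of the path in which the bonds change. Judged by how far the bond changes have come, the transition state is central. As for the overall form of the profile, the path runs in one stage.

The height of this saddle point is the answer to the main part of the question. The climb comes out as a 44.2 kcal/mol barrier in electronic energy above the minimum at the reactant end of the path at B3LYP-D3(BJ)/def2-SVP in the gas phase. A second calculation gives a 38.6 kcal/mol barrier in electronic energy above the minimum at the reactant end of the path at ωB97M-V/def2-TZVP//B3LYP-D3(BJ)/def2-SVP in the gas phase.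

Now the two changing bonds, each taken on its own. C3-C6 is half changed at 58% of the stretch of the path in which the bonds change. C3-N5 is half changed at 51% of that stretch.

Beyond the saddle point, the same two distances from C3 are again the thing to look at. 76% into the stretch of the path in which the bonds change, the electronic energy at B3LYP-D3(BJ)/def2-SVP in the gas phase stands at 38.0 kcal/mol above the minimum at the reactant end of the path; C3-C6 is 1.67 Å long (bond order 0.79), C3-N5 is 2.05 Å long (0.21). The point at 76% of that stretch is not the path's end: its energy stands 58.3 kcal/mol above the minimum at the product end of the path. The step comes with a -20.3 kcal/mol reaction energy in electronic energy between the minima at the two ends of the path at B3LYP-D3(BJ)/def2-SVP in the gas phase.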